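Which bonds have to be made and broken in the reaction `C[C:2](C)=[CH:6]N.C[C:5](=O)[NH2:3]>>C[C:5](=O)[C:2](C)(C)[CH:6](N)[NH2:3]`, and how high is its barrier? This step is classed by the bonds that change in it: a carbon-carbon bond forms, a carbon-nitrogen bond forms, a carbon-nitrogen bond breaks and a carbon-carbon double bond becomes a single bond; the other members are steps that start from two molecules, taken from a public data set and computed anew, that share this pattern. In the steps of one class the same bonds change and the same ones share an atom; the members have at most 10 non-hydrogen atoms.

C5-C2 and N3-C6 have to be made and C5-N3 has to be broken, while C2-C6 drops to a single bond. The enamine `C[C:2](C)=[CH:6]N` holds the double bond C2-C6. C2 carries two methyl groups and no hydrogen, and C6 carries one hydrogen and an amino group. The amide `C[C:5]([NH2:3])=O` holds C5-N3 as its carbon-nitrogen bond. C5 carries a methyl group and a carbonyl oxygen, and N3 carries two hydrogens. At the saddle point the reacting atoms C5, C2, C6 and N3 form a ring of four atoms. In the product `C[C:5](=O)[C:2](C)(C)[CH:6](N)[NH2:3]`, C5 is a ketone carbon bonded to C2; C2 has four carbon neighbours; C6 bears two amino groups, N3 being the new one, and one hydrogen.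

In this class two molecules meet at the saddle point; level, geometries and harmonic frequencies: B3LYP-D3(BJ)/def2-SVP, gas phase; both barriers count from the separated molecules. No vibration is ever at rest; what all of them keep at absolute zero is the zero-point energy, and its change enters the barrier. This step has an electronic barrier of 43.2 kcal/mol; with zero-point energy it stands at 45.3 kcal/mol: a correction of +2.1 kcal/mol. The class is counted over 210 steps: their median correction is +1.1 kcal/mol, and four in five of them fall between +0.3 kcal/mol and +1.9 kcal/mol; the step told here lies over that range. To estimate a further step of this class, add 1.1 kcal/mol to its electronic barrier and expect to be within 0.8 kcal/mol, as for at least four in five counted steps. Here: 44.3 kcal/mol by the sum, 45.3 kcal/mol by the calculation: 1.0 kcal/mol apart, outside the margin.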